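`c1cc[c:3]([O:2]/[CH:9]=[N:5]/c2ccco2)cc1>>c1cc[c:3]([N:5](c2ccco2)[CH:9]=[O:2])cc1`

`Fc1ccccc1/[N:5]=[CH:9]/[O:2][c:3]1ccccc1>>Fc1ccccc1[N:5]([CH:9]=[O:2])[c:3]1ccccc1`

The pair shown is made of two reactions of a single class: each time, from left to right as drawn, a Chapman rearrangement.

The single change between the two structures is the group on N5: a 2-furyl ring in the 2-furyl member, a 2-fluorophenyl ring in the 2-fluorophenyl member. Left-hand side, for both members: a phenyl ring joined through its carbon C3 to O2, and O2 joined to C9, which carries one hydrogen and is doubly bonded to N5. Right-hand side, for both: N5 has three neighbours, namely C3 of the phenyl ring, C9 and the varied group, and C9 now has O2 as its doubly bonded partner. New on the right is C3-N5, which forms. Gone from the left is C3-O2, which breaks. O2-C9 rises to a double bond, and C9-N5 drops to a single bond.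

Now the place of the varied group. On both sides it is bonded directly to N5, an atom whose bonds change, through one ring carbon. In the 2-furyl member, that carbon belongs to a five-membered ring and is bonded to the ring oxygen, which puts this oxygen two bonds from N5. In the 2-fluorophenyl member, that carbon belongs to a six-membered ring and its neighbour carries the fluorine, three bonds from N5.

Lower means more negative or less positive, and a lower member is named only where the two differ by more than 1.0 kcal/mol; neither the kind of energy nor the level changes: each number is an electronic reaction energy at B3LYP-D3(BJ)/def2-SVP; the same structures, those optimised in the gas phase, are used in both media; either member's reaction energy is a difference between the reactant and the product, each at its lowest located minimum: right-hand side less left-hand side.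

The 2-furyl member's reaction energy in the gas phase amounts to -14.2 kcal/mol, the 2-fluorophenyl member's to -17.3 kcal/mol, so that the 2-fluorophenyl member lies 3.1 kcal/mol lower.

In a conductor-like polarizable continuum model of acetonitrile the reaction energy of the 2-furyl member is -15.8 kcal/mol and that of the 2-fluorophenyl member -19.4 kcal/mol; the two differ by 3.6 kcal/mol, with the 2-fluorophenyl member the lower.

The difference, the 2-fluorophenyl member's reaction energy less the 2-furyl member's, is what a formal exchange would cost or give: the 2-fluorophenyl member's reaction forwards together with the 2-furyl member's backwards.

Putting the conductor-like model of acetonitrile in place of the gas phase shifts the 2-furyl member's reaction energy by -1.6 kcal/mol and the 2-fluorophenyl member's by -2.1 kcal/mol: the difference goes from -3.1 kcal/mol to -3.6 kcal/mol, a change of 0.5 kcal/mol.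

The count for this class covers 178 pairs built from 132 reactions: this change of medium shifts a reaction energy by 1.3 kcal/mol and the difference within a pair by 0.3 kcal/mol, median sizes; in eight pairs out of ten the difference changes by at most 0.9 kcal/mol; ranking is possible in the gas phase for 67 pairs: in the conductor-like model of acetonitrile the ranking comes out the same in 47, opposite in 1, too close to call in 19; the pairs counted for the class include this pair.

Looking ahead to the next pair of this class, the difference in the conductor-like model of acetonitrile can be put equal to the one in the gas phase, a rule that is off by 0.9 kcal/mol or less eight times out of ten; the lower member stays the lower in 47 of 67 pairs that can be ranked; one reaction energy alone shifts by 1.3 kcal/mol in the median, at least double the 0.3 kcal/mol of a difference; what is measured is the change of medium, not the error of the continuum model.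

Carried over unchanged, this pair's difference would be off by 0.5 kcal/mol, within the 0.9 kcal/mol allowed; the ranking is the same both times: the 2-fluorophenyl member lies lower in the gas phase and in the conductor-like model of acetonitrile.

How often such an estimate holds was counted on some computed cases of the class; for further cases it may hold less often.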